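How far along its path does the saddle point of this step lie, and does the step stand with the others of its class?

Let us read the groups off the drawing, atom by atom: `COC(=O)c1ccc([N+:5]([CH-:1][CH:8]=[CH2:4])=[CH2:3])cc1>>COC(=O)c1ccc([N:5]2[CH:1]=[CH:8][CH2:4][CH2:3]2)cc1`. The reacting atoms make an open chain of five, running C3, N5, C1, C8, C4. N5 stands inside the chain and carries the one substituent that is larger than a hydrogen, a benzene ring. That ring bears a methyl ester group at the position opposite N5, so the ester group is bonded to none of the reacting atoms. N5 carries a formal positive charge and is joined to C3 by a double bond. C3 is a methylene end, with two hydrogens. C1, on the other side of N5, carries one hydrogen and a formal negative charge. C8 carries one hydrogen and links C1 to C4. C4 is the second methylene end, with two hydrogens, and it is joined to C8 by a double bond. The two ends of the chain, C3 and C4, therefore bear hydrogens alone, and the vinyl unit of C8 and C4 sits on C1.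

As drawn, from left to right, this step is a 1,5-electrocyclisation of a C-vinyl azomethine ylide.

Now let us walk across the arrow. The product is `COC(=O)c1ccc([N:5]2[CH:1]=[CH:8][CH2:4][CH2:3]2)cc1`, a neutral molecule with a five-membered ring that holds one nitrogen and four carbons. The two ends of the chain meet: C3-C4 forms, and this is the one new bond of the step. Nothing breaks, and the other three changes are changes of order. N5-C3 drops to a single bond. C8-C4 drops to a single bond as well. C1-C8 rises to a double bond. N5 stays bonded to C1, to C3 and to the benzene ring, and both formal charges are gone. In the product, C1 and C8 hold the one double bond of the five-membered ring, with C1 bonded to N5, while C3 and C4 are two neighbouring methylene groups. The benzene ring and its ester group stand on N5 on both sides of the arrow.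

How far a bond has come means the share that it has made of its change in Wiberg bond order between the path's two ends; energies are electronic, at B3LYP-D3(BJ)/def2-SVP, in the gas phase, counted from the minimum at the reactant end of the path. The barrier comes to 8.4 kcal/mol, the reaction energy to -45.4 kcal/mol. At the saddle point C3-C4 measures 2.50 Å (bond order 0.43). There the forming bond has come 30% of its way; in its class, 95 steps computed alike, the median is 31% and eight of ten lie between 30% and 33%: this step lies at the lower edge of that span, within a point of its end. Cut in two at their median reaction energy, -40.9 kcal/mol, these steps stand so: the more downhill half has its saddle points at a median of 31%, the other half at 32%: within a point of each other: in this class the two halves do not part; this step is of the more downhill half. The 154 classes computed alike, cut in three by their median reaction energies: in the most downhill third (-108.0 kcal/mol to -35.0 kcal/mol) the classes' saddle points lie at a median of 26%, in the middle third at 39%, in the third at the uphill end (-10.0 kcal/mol to +38.3 kcal/mol) at 51%; this step's class, at -40.9 kcal/mol, is of the first third; for related steps textbooks know this direction, the more downhill the earlier the saddle point, as the Hammond postulate. Eight of ten or more of the steps of this step's class keep within 2 points of its median; allow for as much on a next step of the class.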